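Study note, structures first: `C[C@@](O)(C[S@@+]([O-])c1ccc(C(F)(F)F)cn1)C(=O)N(C[CH:8]=[CH2:4])c1c(C(F)(F)F)cc([N+](=O)[O-])c[c:5]1>>C[C@@](O)(C[S@@+]([O-])c1ccc(C(F)(F)F)cn1)C(=O)N1C[CH:8][CH2:4][c:5]2cc([N+](=O)[O-])cc(C(F)(F)F)c21`. C5 is the ring carbon that carries the radical, and it sits right next to the ring carbon bearing the amide nitrogen. The trifluoromethyl group sits on the other neighbour of that nitrogen-bearing carbon, and the nitro group is on the same ring, one ring carbon away from C5. C4 is the terminal methylene of the allyl group. C8 is the inner alkene carbon, joined through a methylene to the amide nitrogen. C4-C5 forms, and C4-C8 turns into a single bond, which leaves the radical on C8. The reaction is a six-membered ring closure by an aryl radical on an allyl group.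

The forecaster reasoned that aryl radicals are very reactive. It thought that gaining a carbon-carbon single bond at the expense of a pi bond should be strongly exothermic, so the intrinsic barrier should be small and the transition state early. The forecaster expected the main cost to come from the tether. It reasoned that the link through nitrogen and the allylic carbon must bend to bring C4 over the in-plane radical orbital. Some reorganization of the reactant should add to this, so the barrier would exceed that of an open-chain aryl radical addition. An early transition state should keep the forming C4-C5 bond long.

For the alkene bond, the computation yields C4-C8 of length 1.32 Å at the reactant end. Now the saddle point. The computed structure has C4-C5 of length 2.34 Å in the transition structure and C4-C8 at 1.34 Å at the saddle point. The guess of 2.29 Å for C4-C5 ended up 0.05 Å too short. The closed ring shows C4-C5 of length 1.51 Å in the path's last minimum and C4-C8 at 1.50 Å at the path's end.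

Now the energies. Gas-phase electronic energy is meant, measured from the path's first minimum. OrbMol v2 (a neural network potential) yielded the structures and energies. The climb comes out as a barrier of 4.0 kcal/mol. The blind guess of 8.0 kcal/mol for the barrier was 4.0 kcal/mol too high. Overall, the calculation returns a reaction energy of -39.9 kcal/mol from the first minimum to the last. One initial conformer underlies the barrier. The potential stands in for ωB97M-V/def2-TZVPD.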